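`O=c1o[cH:9][cH:6][cH:4][cH:3]1.COB(OC)[CH:2]=[CH2:5]>>COB(OC)[C@H:2]1[C@H:9]2OC(=O)[C@H:3]([CH:4]=[CH:6]2)[CH2:5]1`

`O=c1o[cH:9][cH:6][cH:4][cH:3]1.C1CC1[CH:2]=[CH2:5]>>O=C1O[C@H:9]2[CH:6]=[CH:4][C@@H:3]1[CH2:5][C@H:2]2C1CC1`

Each of the two reactions drawn here, read from left to right, is a Diels-Alder reaction of a 2-pyrone with an alkene.

The single change between the two structures lies on C2 of the alkene: the dimethoxyboryl member carries there a boron atom bearing two methoxy groups, and the cyclopropyl member a three-membered carbon ring joined through one of its ring carbons. The other reactant is the same pyrone in both members, a carbon ring closed by a ring oxygen and carrying an exocyclic carbonyl group. C3 stands next to the carbonyl carbon, C9 stands next to the ring oxygen, and C4 and C6 lie between them, so C3 and C9 are the two ends of the diene. The alkene links C2 to C5, a methylene end. Two bonds form, C3-C5 and C9-C2, and no bond breaks as drawn. With the ring written in alternating bonds, C3-C4 and C6-C9 each drop to a single bond, C4-C6 rises to a double bond, and C5-C2 drops to a single bond. The varied group therefore sits directly on a reacting atom, C2, which gains the new bond to C9. Each product is a bridged bicyclic lactone with bridgeheads C3 and C9, linked through the ester unit, through C4-C6 and through C5-C2, and the varied group stays on C2.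

The level B3LYP-D3(BJ)/def2-SVP and the gas phase apply to every barrier here; for either member a barrier is the height above the separated molecules; the geometries come from B3LYP-D3(BJ)/def2-SVP for both kinds of energy, the harmonic frequencies from the same level; no lower barrier is named where the two lie within 1.0 kcal/mol; zero-point-corrected means that the zero-point energy of the harmonic vibrations is added to the electronic energy.

The barriers in electronic energy are 12.3 kcal/mol for the dimethoxyboryl member and 17.6 kcal/mol for the cyclopropyl member, a gap of 5.3 kcal/mol with the dimethoxyboryl member as the lower.

For the dimethoxyboryl member the barrier in the zero-point-corrected energy is 14.2 kcal/mol, for the cyclopropyl member it is 19.1 kcal/mol, a gap of 4.9 kcal/mol with the dimethoxyboryl member as the lower.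

Going from electronic energy to the zero-point-corrected energy, the barrier of the dimethoxyboryl member moves by +1.9 kcal/mol, that of the cyclopropyl member by +1.5 kcal/mol: the gap (the cyclopropyl member's barrier less the dimethoxyboryl member's) goes from +5.3 kcal/mol to +4.9 kcal/mol and so moves by 0.4 kcal/mol.

Over 178 counted pairs, made of 125 reactions of this class, the median size of a barrier's move is 1.5 kcal/mol, that of a gap's move 0.1 kcal/mol; 0.2 kcal/mol or less is the move of eight gaps in ten; 128 of the pairs have a gap that is called in electronic energy: in the zero-point-corrected energy the order is kept in 126 of these, turned round in none and too close to call in 2; this pair is one of those counted.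

When a further pair of the class is taken up, take the gap in electronic energy as the estimate of the gap in the zero-point-corrected energy, usually to within 0.2 kcal/mol; a single barrier is another matter: its median move, 1.5 kcal/mol, is at least twice the gap's, 0.1 kcal/mol; what is counted is what the change of the kind of energy does to a pair's gap, not the error of the harmonic treatment.

Worked on this pair: a move of 0.4 kcal/mol, beyond the allowance of 0.2 kcal/mol; the dimethoxyboryl member has the lower barrier in electronic energy and in the zero-point-corrected energy alike: the order holds.

How often such an estimate holds was counted on some computed cases of the class; for further cases it may hold less often.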